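`CC(C)/[CH:1]=[S+:5]/[O-:3].C[C:6](C)=[CH:2]OC(F)(F)F>>CC(C)[C@@H:1]1[S:5][O:3][C:6](C)(C)[C@@H:2]1OC(F)(F)F`

`CC(C)/[CH:1]=[S+:5]/[O-:3].C[C:6](C)=[CH:2]C=O>>CC(C)[C@@H:1]1[S:5][O:3][C:6](C)(C)[C@@H:2]1C=O`

One class holds both reactions shown: taken from left to right as drawn, either one is a 1,3-dipolar cycloaddition of a sulfine (a thiocarbonyl oxide) to an alkene.

Same in both the trifluoromethoxy member and the formyl member: one sulfine and one alkene stand on the left-hand side, and the sulfine is the identical molecule, with an isopropyl group on C1, C1 double-bonded to S5, and S5 carrying O3. As drawn, S5 has a positive formal charge and O3 a negative one. In the alkene, C6 has two methyl groups and a double bond to C2; C2 has one hydrogen and the group that varies.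

The right-hand side is a single uncharged molecule in each case, with a five-membered ring running C1, S5, O3, C6, C2 and back to C1. Two bonds are new there, each joining a sulfine atom to an alkene atom: C1-C2 forms, and O3-C6 forms. C1-S5 drops to a single bond. C2-C6 drops to a single bond.

The one changed group is the one on C2. In the trifluoromethoxy member, that group is bound to C2 through its oxygen; in the formyl member, through its carbon. On the left-hand side it sits directly on an alkene carbon, next to C6. On the right-hand side it sits directly on a ring carbon, the one that has gained the new bond C1-C2, and next to C6, the ring carbon with the new bond O3-C6.

Which member has the lower, that is the more negative, reaction energy is said only for differences above 1.0 kcal/mol; a reaction energy is, for both members, the difference between the separate, relaxed molecules of the two sides, left-hand side subtracted from right-hand side; the reaction energies compared are electronic ones, from the single level B3LYP-D3(BJ)/def2-SVP; reactants and products keep their gas-phase structures, and the solvent model is applied to these in a single-point calculation.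

In the gas phase the trifluoromethoxy member shows a reaction energy of -44.8 kcal/mol, the formyl member one of -40.2 kcal/mol: a difference of 4.6 kcal/mol, and the trifluoromethoxy member lies lower.

The reaction energies in a conductor-like polarizable continuum model of toluene are -42.9 kcal/mol (the trifluoromethoxy member) and -38.3 kcal/mol (the formyl member); the difference comes to 4.6 kcal/mol, and the lower value belongs to the trifluoromethoxy member.

The difference, the formyl member's reaction energy less the trifluoromethoxy member's, is itself a reaction energy: that of a formal exchange, the formyl member's reaction run forwards and the trifluoromethoxy member's run backwards.

The trifluoromethoxy member's reaction energy shifts by +1.9 kcal/mol between the gas phase and the conductor-like model of toluene; the formyl member's shifts by +1.9 kcal/mol: the difference stays at +4.6 kcal/mol, the same to the tenth.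

In this class, where 480 pairs of 376 reactions are counted, the median sizes are 1.8 kcal/mol for the shift of a reaction energy and 0.3 kcal/mol for the change of a difference; in eight pairs out of ten the change stays at 0.5 kcal/mol or less; 374 pairs can be ranked in the gas phase, and in the conductor-like model of toluene the ranking is unchanged in 364, reversed in none and lost, as too close, in 10; this pair is part of that count.

On a further pair from this class, the difference in the gas phase is kept as the estimate in the conductor-like model of toluene, with 0.5 kcal/mol either way covering eight cases out of ten; the lower member stays the lower in 364 of 374 pairs that can be ranked; single reaction energies are shifted at least twice as much, 1.8 kcal/mol against 0.3 kcal/mol in the median; whether the continuum model is right in itself, these counts do not say.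

The rule holds exactly here: the difference is the same to the tenth at both settings; the ranking is the same both times: the trifluoromethoxy member lies lower in the gas phase and in the conductor-like model of toluene.

How often such an estimate holds was counted on some computed cases of the class; for further cases it may hold less often.

The def2-SVP basis is too small for the bonds of oxidised sulfur. B3LYP-D3(BJ)/def2-SVP puts the gas-phase reaction energies too low: on the same geometries ωB97M-V/def2-TZVP gives -36.7 kcal/mol for the trifluoromethoxy member and -34.8 kcal/mol for the formyl member.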